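In `FC(F)(F)[C:9]([CH:5]=[CH2:6])=[CH2:2].CC(=O)/[CH:3]=[CH:8]/Cl>>CC(=O)[C@@H:3]1[CH2:6][CH:5]=[C:9](C(F)(F)F)[CH2:2][C@H:8]1Cl`, two carbon-carbon bonds have to be made, C6-C3 and C2-C8, and no bond breaks outright. As drawn, from left to right, this step is a Diels-Alder reaction.

The molecule on the left is the diene `[CH2:6]=[CH:5][C:9](=[CH2:2])C(F)(F)F`, a chain of four carbons, C2, C9, C5 and C6, with double bonds at C9-C2 and C6-C5. Both ends of the chain, C2 and C6, are plain methylene carbons. Its one substituent is a trifluoromethyl group on C9, an inner carbon of the chain, while the other inner carbon, C5, carries a hydrogen. The partner `CC(=O)/[CH:3]=[CH:8]/Cl` has a single carbon-carbon double bond, C3-C8, drawn trans. C3 carries an acetyl group and a hydrogen; C8 carries a chlorine and a hydrogen.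

The two molecules join end to end. C6, the methylene end next to C5, bonds to C3, the carbon with the acetyl group. C2, the methylene end on C9, bonds to C8, the carbon with the chlorine. C9-C2 drops to a single bond, and so do C6-C5 and C3-C8, while C5-C9 rises to a double bond.

The product `CC(=O)[C@@H:3]1[CH2:6][CH:5]=[C:9](C(F)(F)F)[CH2:2][C@H:8]1Cl` has a new six-membered carbon ring whose one double bond is C5-C9, with the trifluoromethyl group on C9. C3 and C8 are now ring stereocentres bearing the acetyl group and the chlorine.

The transition state of this step is endo, with the acetyl carbonyl group s-cis to the C3-C8 double bond, and there the reacting atoms form a ring of six atoms.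

Counted from the separated molecules: electronic energies, gas phase, geometries from B3LYP-D3(BJ)/def2-SVP throughout. This step's barrier reads 20.7 kcal/mol at B3LYP/def2-SVP and 9.2 kcal/mol at B3LYP-D3(BJ)/def2-SVP, a move by -11.5 kcal/mol. Among the 3,831 steps of its class computed alike the median move is -10.5 kcal/mol; between -12.3 kcal/mol and -9.0 kcal/mol lie eight of ten: this step lies inside that span. In eight of ten or more of these steps the class's median, added to the barrier at B3LYP/def2-SVP, gave the barrier at B3LYP-D3(BJ)/def2-SVP to within 1.8 kcal/mol: on a next step of the class computed alike allow for that much. For this step too the sum came within the allowance: 10.2 kcal/mol, 1.0 kcal/mol from its barrier at B3LYP-D3(BJ)/def2-SVP.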